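The reactant end of the path holds two molecules. `COc1ccc([C:5]#[N+:7][S-:6])cc1` has a benzene ring that carries a methoxy group and, para to it, C5. C5 is joined by a triple bond to N7, and N7 is joined to S6. N7 bears a formal plus charge and S6 a formal minus charge. The other molecule is acetylene, `[CH:1]#[CH:8]`, in which a triple bond joins C1 and C8.

The product is `COc1ccc(-[c:5]2[cH:1][cH:8][s:6][n:7]2)cc1`, and its new ring has five members: three carbons, one nitrogen and one sulfur. Two bonds form, C5-C1 and S6-C8. The ring then runs C5, N7, S6, C8, C1 and back to C5. C5-N7 and C1-C8, each drawn as a triple bond in the reactants, end up as ring bonds of the product.

How many stages lie between these two ends? In the calculation, the path runs in one stage.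

Where on that path does the transition state lie? A yardstick for the bonds comes in here: by bond order is meant the Wiberg bond order in the IAO basis, by charge the IAO charge. In the calculation, the transition state comes at 23% of the stretch of the path in which the bonds change. The bonds give the verdict on its position: judged by how far the bond changes have come, the transition state is early.

How high is the barrier? Energies need a convention of their own: unless something else is named, an energy here is an electronic energy at B3LYP-D3(BJ)/def2-SVP in the gas phase, and a barrier is counted from the complex of the two partners. The climb comes out as a 13.1 kcal/mol barrier in electronic energy above the complex of the two partners at B3LYP-D3(BJ)/def2-SVP in the gas phase. Beside it the calculation places a 15.7 kcal/mol barrier in electronic energy above the complex of the two partners at ωB97M-V/def2-TZVP//B3LYP-D3(BJ)/def2-SVP in the gas phase.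

What do the atoms look like in this part of the path? The things to look at are the gap between C5 and C1 and the gap between S6 and C8, along with the bond order across each. At 26% of the stretch of the path in which the bonds change the electronic energy at B3LYP-D3(BJ)/def2-SVP in the gas phase is 13.0 kcal/mol above the complex of the two partners, with C5-C1 at 2.23 Å (bond order 0.29), S6-C8 at 2.72 Å (0.27).

Do the two new bonds change together or one after the other? The transition state is the place to ask this, and there at the transition state, C5-C1 and S6-C8 are about equally far along. Each of the two also has its own marker along the whole stretch. C5-C1 is half changed at 43% of the stretch of the path in which the bonds change, and S6-C8 is half changed at 48% of that stretch.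

How do the two new bonds stand at the product end, where C5, N7, S6, C8 and C1 make up the ring? The same two gaps and bond orders give the answer. At 99% of the stretch of the path in which the bonds change the electronic energy at B3LYP-D3(BJ)/def2-SVP in the gas phase is 67.3 kcal/mol below the complex of the two partners, with C5-C1 at 1.46 Å (bond order 1.18), S6-C8 at 1.88 Å (1.12).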